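`CC(C)(C)/[CH:5]=[N+:8](/C)[O-:3].C[C:2]#[C:6]Br`

I begin with the ring of atoms in which the bonds change. Five atoms make it up: C5, N8, O3, C6 and C2. The step as drawn is `CC(C)(C)/[CH:5]=[N+:8](/C)[O-:3].C[C:2]#[C:6]Br>>CC(C)(C)[C@H:5]1[N:8](C)[O:3][C:6](Br)=[C:2]1C`. The step drawn here, read from left to right, is a 1,3-dipolar cycloaddition of a nitrone to an alkyne.

Now I read the structures, atom by atom. On the left, C5 carries a tert-butyl group and one hydrogen, and it is double-bonded to N8. N8 carries a methyl group and a formal positive charge. O3 is bonded to N8 and carries the formal negative charge. The second reactant is a short chain: a methyl group on C2, a triple bond from C2 to C6, a bromine on C6. C5 and O3 are the two ends of the unit C5, N8, O3. C2 and C6 are the two ends of the triple bond. Each end of one reactant meets an end of the other: C5 meets C2, O3 meets C6.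

On the right I walk the ring. C5 is bonded to N8, N8 to O3, O3 to C6, C6 to C2, and C2 back to C5. The formal charges are gone from the drawing. The bromine stays on C6, and the methyl group stays on C2. So two bonds form: C5-C2 and O3-C6. C5-N8 drops to a single bond. C2-C6 is drawn double on the right.

The drawing stops there. Energies and distances are what I need next, so I fix my terms now. Unless something else is named, an energy here is an electronic energy at B3LYP-D3(BJ)/def2-SVP in the gas phase and a barrier is counted from the complex of the two partners. Charges are IAO charges and bond orders are Wiberg bond orders in the IAO basis.

I start the walk along the path. The atoms to watch are C5 and C2, and O3 and C6. Once 1% of the stretch of the path in which the bonds change lies behind, the electronic energy at B3LYP-D3(BJ)/def2-SVP in the gas phase has come to 11.3 kcal/mol above the complex of the two partners; C5-C2 measures 2.72 Å (bond order 0.05), O3-C6 measures 2.56 Å (0.06).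

Where does the transition state lie? The transition state comes at 39% of the stretch of the path in which the bonds change.

How high is the climb to that point? The calculation finds a barrier of 19.5 kcal/mol at B3LYP-D3(BJ)/def2-SVP in the gas phase, in electronic energy, above the complex of the two partners. Beside it stands a barrier of 22.6 kcal/mol at ωB97M-V/def2-TZVP//B3LYP-D3(BJ)/def2-SVP in the gas phase, in electronic energy, above the complex of the two partners.

How far have the two forming bonds come at the transition state? The two forming bonds have made 28% of their change in bond order at the transition state, on average: by that measure (under 40% early, over 60% late) it is early; where it lies on the way, in per cent of the stretch, is another measure. The path runs in one stage.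

I walk on and look at the same pairs, C5 with C2 and O3 with C6. Once 76% of the stretch of the path in which the bonds change lies behind, the electronic energy at B3LYP-D3(BJ)/def2-SVP in the gas phase has come to 4.0 kcal/mol below the complex of the two partners; C5-C2 measures 1.83 Å (bond order 0.79), O3-C6 measures 1.71 Å (0.75).

At 76% of that stretch the path is not yet at its end: the energy there lies 42.0 kcal/mol above the minimum at the product end of the path. The calculation gives a -46.0 kcal/mol reaction energy at B3LYP-D3(BJ)/def2-SVP in the gas phase, in electronic energy, between the minima at the two ends of the path.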